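Two molecules go in, and they can meet in two ways. One is the sulfine `CC(=O)/[CH:3]=[S+:2]/[O-:8]`: C3 carries an acetyl group and a hydrogen and is double-bonded to S2, and S2 holds O8, with a formal positive charge on S2 and a formal negative charge on O8. The other is the alkyne `CC(C)(C)[C:5]#[CH:1]`: C5 carries a tert-butyl group, and C1 carries a hydrogen. The two ends of the sulfine chain, C3 and O8, each have to take one alkyne carbon, and the two alkyne carbons are different.

One pairing forms C3-C1 and O8-C5, and the carbon with the tert-butyl group ends up bonded to oxygen: `CC(=O)/[CH:3]=[S+:2]/[O-:8].CC(C)(C)[C:5]#[CH:1]>>CC(=O)[C@H:3]1[S:2][O:8][C:5](C(C)(C)C)=[CH:1]1`. The substituted carbon at oxygen path: this sulfine has two forms, and this step starts from the one with the larger group on carbon across from the oxygen; its barrier and reaction energy count from that form alone. The other pairing forms C3-C5 and O8-C1, and the carbon with the tert-butyl group ends up bonded to C3: `CC(=O)/[CH:3]=[S+:2]/[O-:8].CC(C)(C)[C:5]#[CH:1]>>CC(=O)[C@@H:3]1[S:2][O:8][CH:1]=[C:5]1C(C)(C)C`. The substituted carbon at carbon path: this sulfine has two forms, and this step starts from the one with the larger group on carbon across from the oxygen; its barrier and reaction energy count from that form alone.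

The two drawn products are `CC(=O)[C@@H:3]1[CH:1]=[C:5](C(C)(C)C)[O:8][S:2]1` and `CC(=O)[C@@H:3]1[S:2][O:8][CH:1]=[C:5]1C(C)(C)C`. Each holds a five-membered ring of C3, S2, O8 and the two former alkyne carbons. Some things are shared: on both pairings two bonds form, C3-S2 drops to a single bond, and C1-C5 goes from triple to double.

What is open? How far have the new bonds come when each path reaches its transition state? Which pairing comes with the lower barrier, and by how much? How even is the bond making on each path, and where does the charge stand on C3, O8 and the alkyne carbons?

Take the transition states in turn. In both, the reacting atoms form a ring of five atoms, and the acetyl carbonyl group is s-trans to the reacting C3-S2 double bond. Charges are IAO charges and bond orders are Wiberg bond orders in the IAO basis, at B3LYP-D3(BJ)/def2-SVP. How far along are they? The transition state is early in both paths. For the pairing with C3-C1 and O8-C5, on average the two forming bonds stand at 30% of their change in bond order at the transition state of the substituted carbon at oxygen path. For the pairing with C3-C5 and O8-C1, on average the two forming bonds stand at 31% of their change in bond order at the transition state of the substituted carbon at carbon path.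

Now the energy needed to reach these two structures. Unless something else is named, an energy here is an electronic energy at ωB97M-V/def2-TZVP on geometries from B3LYP-D3(BJ)/def2-SVP in the gas phase and a barrier is counted from the separated molecules. Set the two paths side by side, and going from the substituted carbon at carbon path to the substituted carbon at oxygen path lowers the barrier in electronic energy above the separated molecules at ωB97M-V/def2-TZVP//B3LYP-D3(BJ)/def2-SVP in the gas phase by 4.6 kcal/mol, from 23.8 kcal/mol to 19.2 kcal/mol. The substituted carbon at oxygen path is favoured over the substituted carbon at carbon path, of the paths computed. The geometry level has barriers of its own, and the barrier in electronic energy above the separated molecules at B3LYP-D3(BJ)/def2-SVP in the gas phase on the substituted carbon at oxygen path, 9.0 kcal/mol, is lower than that on the substituted carbon at carbon path, 12.4 kcal/mol.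

Next, the products. The reaction energy in electronic energy between the separate, relaxed molecules of the two sides at ωB97M-V/def2-TZVP//B3LYP-D3(BJ)/def2-SVP in the gas phase on the substituted carbon at carbon path, -51.7 kcal/mol, is higher than that on the substituted carbon at oxygen path, -55.7 kcal/mol.

Now the two transition states side by side, one question at a time. How even is the making of the two new bonds? The synchronicity at the transition state of the substituted carbon at oxygen path, 0.75, is smaller than that at the transition state of the substituted carbon at carbon path, 0.96. Bond by bond, O8-C1 and C3-C5 are about equally far along at the transition state of the substituted carbon at carbon path.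

Where does the charge stand? Take the carbon that bears the acetyl group: the charge on C3 at the transition state of the substituted carbon at carbon path, -0.35 e, is more negative than that at the transition state of the substituted carbon at oxygen path, -0.32 e. The carbons of the alkyne carry charge as well. The calculation has C1 with a charge of -0.24 e at the transition state of the substituted carbon at oxygen path, beside C5 with a charge of 0.06 e. The other pairing shows C5 with a charge of -0.06 e at the transition state of the substituted carbon at carbon path, beside C1 with a charge of -0.13 e. Then the oxygen of the sulfine: the charge on O8 at the transition state of the substituted carbon at carbon path, -0.65 e, is more positive than that at the transition state of the substituted carbon at oxygen path, -0.71 e.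

Does the charge on O8 at the transition state go along with the barrier here? In this pair the lower barrier in electronic energy above the separated molecules at ωB97M-V/def2-TZVP//B3LYP-D3(BJ)/def2-SVP in the gas phase goes with the more negative charge on O8 at the transition state.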